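`CN(C)c1c[cH:3][cH:5][cH:8][c:7]1[O:9][CH2:4][CH:6]=[CH2:10]>>CN(C)C1=C[CH:3]=[CH:5][C@H:8]([CH2:10][CH:6]=[CH2:4])[C:7]1=[O:9]` The reactant is an allyl aryl ether: an allyloxy group sits on a six-membered carbon ring beside a dimethylamino group. The product is a cyclohexadienone that bears the allyl group on the saturated ring carbon next to the carbonyl group. As drawn, one bond forms, C8-C10, and one bond breaks, O9-C4.

The Wiberg bond orders (IAO basis, at B3LYP-D3(BJ)/def2-SVP) of the bonds that change, each at the reactant end of the path, at the transition state and at the product end: C8-C10 0.00, 0.34, 0.94; O9-C4 0.92, 0.27, 0.01; C7-O9 1.01, 1.46, 1.78; C4-C6 1.02, 1.52, 1.96; C8-C7 1.42, 1.19, 0.97; C6-C10 1.97, 1.43, 1.04; C8-C5 1.42, 1.27, 1.03; C5-C3 1.44, 1.56, 1.79. O9-C4 joins the ether oxygen to the methylene carbon of the allyl group, and C8-C10 joins a ring carbon next to the oxygen-bearing one to the terminal alkene carbon; at the transition state O9-C4, which breaks, has gone through 71% of its change in bond order, the most among the bonds that form or break, and C8-C10, which forms, through 36%, the least.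

In e, and once more in the order reactant end of the path, transition state, product end, the labelled atoms bear these IAO charges, at B3LYP-D3(BJ)/def2-SVP: C8 -0.16, -0.14, -0.15; C7 0.17, 0.25, 0.35; O9 -0.37, -0.45, -0.42; C4 -0.04, -0.16, -0.29; C6 -0.13, -0.16, -0.11; C10 -0.28, -0.21, -0.22; C5 -0.15, -0.17, -0.15; C3 -0.14, -0.14, -0.15. C4 is the methylene carbon of the allyl group, bonded in the reactant to the ether oxygen O9 and to the alkene carbon C6, and in the product it is the terminal carbon of the new vinyl group. In the calculation the largest shift toward negative charge among the labelled atoms on the way to the transition state is C4's: 0.12 e. Of the whole shift in charge on the labelled atoms about half lies before the transition state. The Wiberg orders of an atom's own changing bonds, summed at the reactant end of the path, then at the transition state, then at the product end: C4 (O9-C4 and C4-C6): 1.94, 1.79, 1.97, with its lowest value at the transition state. The saddle point has the chair shape, six of the labelled atoms form its ring, and for the allyl group's passage from oxygen to the ring carbon the calculation gives a barrier in electronic energy above the reactant at its lowest located minimum at ωB97M-V/def2-TZVP//B3LYP-D3(BJ)/def2-SVP in the gas phase that comes to 36.8 kcal/mol.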